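A: In `CC(=O)OC[C:2]1=[CH:6][CH:4]=[CH:1][C@@H:3]1[SiH3:5]>>CC(=O)OC[C:2]1=[CH:3][C@@H:1]([SiH3:5])[CH:4]=[CH:6]1`, the silyl group sits on C3, a ring carbon that also bears one hydrogen. On one side of C3 stands C2, which carries a methylene arm with the ester group. On the other side stands C1, a ring carbon with one hydrogen.

B: And on the right of the arrow?

A: The silyl group sits on C1, and the arm is still on C2. The ring has five carbons on both sides of the arrow.

B: Which bonds change?

A: Si5-C3 breaks and Si5-C1 forms. C3-C2 rises to a double bond, and C4-C6 rises to a double bond. C1-C4 drops to a single bond, and C6-C2 drops to a single bond.

B: What is the step called?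

A: The step drawn here, read from left to right, is a [1,5]-sigmatropic shift of a silyl group around a cyclopentadiene ring.

B: Where do the geometries come from?

A: The saddle point and the minima on both sides were optimised at B3LYP-D3(BJ)/def2-SVP. Every other level here is a single point on those geometries.

B: Two questions, then. How high is the barrier for the passage of the silyl group from C3 to C1? And how far does that number differ from level to level?

A: The level is B3LYP-D3(BJ)/def2-SVP in the gas phase and the energies are given in electronic energy, unless something else is named; a barrier is counted from the reactant at its lowest located minimum. For this passage the calculation finds a barrier in electronic energy above the reactant at its lowest located minimum at B3LYP-D3(BJ)/def2-SVP in the gas phase that comes to 14.1 kcal/mol. The step carries a 1.3 kcal/mol reaction energy in electronic energy between the separate, relaxed molecules of the two sides at B3LYP-D3(BJ)/def2-SVP in the gas phase.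

B: Which level comes next?

A: The single point that changes the basis set alone yields a barrier in electronic energy above the reactant at its lowest located minimum at B3LYP-D3(BJ)/def2-TZVP//B3LYP-D3(BJ)/def2-SVP in the gas phase that comes to 13.6 kcal/mol. For the two sides it yields a 0.4 kcal/mol reaction energy in electronic energy between the separate, relaxed molecules of the two sides at B3LYP-D3(BJ)/def2-TZVP//B3LYP-D3(BJ)/def2-SVP in the gas phase. In electronic energy in the gas phase, the change from B3LYP-D3(BJ)/def2-SVP to B3LYP-D3(BJ)/def2-TZVP//B3LYP-D3(BJ)/def2-SVP moves the barrier, counted from the reactant at its lowest located minimum, by 0.5 kcal/mol, which counts as about the same.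

B: And the two levels with the other basis set?

A: The first of them returns a barrier in electronic energy above the reactant at its lowest located minimum at B3LYP/6-31G(d)//B3LYP-D3(BJ)/def2-SVP in the gas phase that comes to 14.4 kcal/mol. The two sides stand at a -0.6 kcal/mol reaction energy in electronic energy between the separate, relaxed molecules of the two sides at B3LYP/6-31G(d)//B3LYP-D3(BJ)/def2-SVP in the gas phase. In electronic energy in the gas phase, the change from B3LYP-D3(BJ)/def2-SVP to B3LYP/6-31G(d)//B3LYP-D3(BJ)/def2-SVP moves the barrier, counted from the reactant at its lowest located minimum, by 0.3 kcal/mol, which counts as about the same.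

B: That leaves one name. What does it give?

A: The remaining single point returns a barrier in electronic energy above the reactant at its lowest located minimum at M06-2X/6-31G(d)//B3LYP-D3(BJ)/def2-SVP in the gas phase that comes to 11.8 kcal/mol. The two sides stand at a 1.1 kcal/mol reaction energy in electronic energy between the separate, relaxed molecules of the two sides at M06-2X/6-31G(d)//B3LYP-D3(BJ)/def2-SVP in the gas phase. In electronic energy in the gas phase, the change from B3LYP-D3(BJ)/def2-SVP to M06-2X/6-31G(d)//B3LYP-D3(BJ)/def2-SVP lowers the barrier, counted from the reactant at its lowest located minimum, by 2.3 kcal/mol.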